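When `CC[CH:8]=[N+:6]=[N-:2]` meets `C[C:9]#[C:5]C1CCC1`, which carbon of the triple bond takes C8?

The structures set out the choice. One molecule has a chain of three atoms, C8, N6 and N2. C8 carries an ethyl group and one hydrogen, and N2 is the terminal atom. The other molecule has its triple bond between C9, which bears a methyl group, and C5, which bears a cyclobutyl ring of four carbons. Each end of the chain has to find a carbon of the triple bond. There are two ways of pairing them, and a ring of five atoms closes on either.

Path 2 pairs C8 with C5 and N2 with C9: `CC[CH:8]=[N+:6]=[N-:2].C[C:9]#[C:5]C1CCC1>>CC[C@H:8]1[N:6]=[N:2][C:9](C)=[C:5]1C1CCC1`. C8-C5 forms and N2-C9 forms. The product is `CC[C@H:8]1[N:6]=[N:2][C:9](C)=[C:5]1C1CCC1`, with the cyclobutyl ring on the carbon bound to C8 and the methyl group on the carbon bound to N2.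

Path 1 makes the opposite pairing: `CC[CH:8]=[N+:6]=[N-:2].C[C:9]#[C:5]C1CCC1>>CC[C@@H:8]1[N:6]=[N:2][C:5](C2CCC2)=[C:9]1C`. C8-C9 forms and N2-C5 forms. The product is `CC[C@@H:8]1[N:6]=[N:2][C:5](C2CCC2)=[C:9]1C`, with the methyl group on the carbon bound to C8 and the cyclobutyl ring on the carbon bound to N2. On either path, C8-N6 drops to a single bond and the triple bond between C5 and C9 becomes a double bond.

That leaves three open questions. How far have the new bonds come at each transition state? What barrier does each path have? Does the gap between the barriers separate the two paths?

The new bonds come up for inspection now, and for them bond orders are Wiberg bond orders in the IAO basis and charges are IAO charges, at B3LYP-D3(BJ)/def2-SVP. On path 2 the reacting atoms form a ring of five atoms at the transition state. How far have its two new bonds come there? C8-C5 has made 29% of its change in bond order at the transition state of path 2, and N2-C9 has made 23% of its change in bond order.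

Path 1 also has a ring of five reacting atoms at its transition state, with the partners of C8 and N2 exchanged. C8-C9 has made 29% of its change in bond order at the transition state of path 1, and N2-C5 has made 22% of its change in bond order. Where do these two structures stand along their paths? The transition state is early in both paths.

How high does each transition state stand? Both paths set out from the same two molecules. For the energies from here on, energies are given in electronic energy at ωB97M-V/def2-TZVP//B3LYP-D3(BJ)/def2-SVP in the gas phase and a barrier is counted from the separated molecules, unless something else is named. The barrier in electronic energy above the separated molecules at ωB97M-V/def2-TZVP//B3LYP-D3(BJ)/def2-SVP in the gas phase on path 2, 16.0 kcal/mol, and that on path 1, 16.8 kcal/mol, are about the same.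

What is the gap between the two paths? The barrier in electronic energy above the separated molecules at ωB97M-V/def2-TZVP//B3LYP-D3(BJ)/def2-SVP in the gas phase of path 1 and that of path 2 lie 0.8 kcal/mol apart, which counts as about the same. Does that gap separate them? Path 2 and path 1 lie too close to name a winner.

The products are the next thing to compare. They carry the same groups on the same kind of ring, with the methyl group and the cyclobutyl ring changing places. What do the two reaction energies come to? The reaction energy in electronic energy between the separate, relaxed molecules of the two sides at ωB97M-V/def2-TZVP//B3LYP-D3(BJ)/def2-SVP in the gas phase on path 2, -58.0 kcal/mol, and that on path 1, -58.9 kcal/mol, are about the same.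

Now the charges, beginning with the two ends of the chain. The two paths are about the same in the charge on C8 and the charge on N2, all at the transition state.

The carbons of the triple bond are where the pairing differs. On path 2, C5 meets C8 and C9 meets N2, and the transition state has C5 with a charge of -0.10 e at the transition state of path 2 and C9 with a charge of -0.07 e. On path 1, C9 meets C8 and C5 meets N2, and the transition state has C9 with a charge of -0.09 e at the transition state of path 1 and C5 with a charge of -0.09 e.

One question remains: what do the barriers come to at the level of the geometries themselves? The barrier in electronic energy above the separated molecules at B3LYP-D3(BJ)/def2-SVP in the gas phase on path 2, 12.8 kcal/mol, and that on path 1, 13.5 kcal/mol, are about the same.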